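`C[C:5]#[N+:6][O-:1].O=C1C=C(Br)C(=O)[CH:7]=[CH:8]1`
`C[C:5]#[N+:6][O-:1].O=C1C=CC(=O)[CH:4]=[C:2]1Br`

C5 and O1 of the nitrile oxide `C[C:5]#[N+:6][O-:1]` each need a new partner on the ring of `O=C1C=CC(=O)C(Br)=C1`, and that ring offers two carbon-carbon double bonds to choose from. One of them, C7-C8, carries a hydrogen on each of its carbons; the other, C2-C4 in the labels of the paths that use it, carries the bromine on C2. Each pair of carbons can receive C5 and O1 in two ways. That is four paths.

On path 2, C5-C7 forms, O1-C8 forms, C5-N6 drops from a triple to a double bond and C7-C8 drops to a single bond: `C[C:5]#[N+:6][O-:1].O=C1C=C(Br)C(=O)[CH:7]=[CH:8]1>>C[C:5]1=[N:6][O:1][C@H:8]2C(=O)C=C(Br)C(=O)[C@@H:7]12`. Path 4 uses the bromine-bearing pair: C5-C4 forms, O1-C2 forms, C5-N6 drops to a double bond and C4-C2 drops to a single bond, with `C[C:5]1=[N:6][O:1][C@:2]2(Br)C(=O)C=CC(=O)[C@H:4]12` as product. Path 3 swaps the ends on that pair: C5-C2 forms, O1-C4 forms, C5-N6 drops to a double bond and C2-C4 drops to a single bond, with `C[C:5]1=[N:6][O:1][C@@H:4]2C(=O)C=CC(=O)[C@:2]12Br` as product. Path 1 swaps them on the hydrogen-bearing pair: C5-C8 forms, O1-C7 forms, C5-N6 drops to a double bond and C8-C7 drops to a single bond, with `CC1=NO[C@@H]2C(=O)C(Br)=CC(=O)[C@H]12` as product. In each of the four, the reacting atoms form a ring of five atoms at the transition state.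

Several things are open. Does the bromine on C2 change how far the new bonds have come at the transition state? Does it matter which way round C5 and O1 go? Do the four barriers differ, and by enough to separate them? Which product lies deepest?

Before any of that can be answered, the measure of progress must be pinned down. By bond order is meant the Wiberg bond order in the IAO basis, at B3LYP-D3(BJ)/def2-SVP.

What do the two new bonds look like on path 2? How long are they, and how far has each come? The optimised structure has 2.15 Å for C5-C7 and 2.21 Å for O1-C8 at the transition state of path 2. C5-C7 has made 34% of its change in bond order, and O1-C8 has made 29% of its change in bond order.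

Turning to the bromine-bearing pair, does O1-C2 on path 4 look any different? In the calculation the saddle point has 2.08 Å for C5-C4 and 2.32 Å for O1-C2 at the transition state of path 4. C5-C4 has made 37% of its change in bond order, and O1-C2 has made 21% of its change in bond order.

Path 3 puts C5 on the carbon with the bromine, and the same two things have to be known. Its computed structure has 2.14 Å for C5-C2 and 2.15 Å for O1-C4 at the transition state of path 3. C5-C2 has made 35% of its change in bond order, and O1-C4 has made 31% of its change in bond order.

Path 1 remains, back on the hydrogen-bearing pair. Here the structure shows 2.14 Å for C5-C8 and 2.23 Å for O1-C7 at the transition state of path 1. C5-C8 has made 34% of its change in bond order, and O1-C7 has made 27% of its change in bond order.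

Next comes energy. How high is each barrier? Unless something else is named, an energy here is an electronic energy at ωB97M-V/def2-TZVP on geometries from B3LYP-D3(BJ)/def2-SVP in the gas phase, and a barrier is counted from the separated molecules. For the four paths we have, in rising order of the barrier in electronic energy above the separated molecules at ωB97M-V/def2-TZVP//B3LYP-D3(BJ)/def2-SVP in the gas phase: path 1, 7.6 kcal/mol, and path 2, 7.6 kcal/mol, and path 4, 8.4 kcal/mol, about the same; path 3, 9.5 kcal/mol.

Can path 2 and path 1 be separated at all? The barrier in electronic energy above the separated molecules at ωB97M-V/def2-TZVP//B3LYP-D3(BJ)/def2-SVP in the gas phase of path 2 and that of path 1 lie 0.0 kcal/mol apart, which counts as about the same. As for that pair, path 2 and path 1 lie too close to name a winner. What of path 4, on the other pair of carbons? The barrier in electronic energy above the separated molecules at ωB97M-V/def2-TZVP//B3LYP-D3(BJ)/def2-SVP in the gas phase of path 2 and that of path 4 lie 0.8 kcal/mol apart, which counts as about the same. And path 3? The barrier in electronic energy above the separated molecules at ωB97M-V/def2-TZVP//B3LYP-D3(BJ)/def2-SVP in the gas phase of path 2 lies 1.9 kcal/mol below that of path 3. Across the series the calculation has a range of 1.9 kcal/mol between the lowest and the highest value of the barrier in electronic energy above the separated molecules at ωB97M-V/def2-TZVP//B3LYP-D3(BJ)/def2-SVP in the gas phase in the series.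

What can be said of the transition states beyond their heights? For their position along the path, the transition state is early in all four paths. On path 4 one question can be put about the two new bonds: which has come further? At the transition state of path 4, C5-C4 is further along than O1-C2.

There remains the far side of each barrier: how much energy separates the products from the starting molecules? In rising order of the reaction energy in electronic energy between the separate, relaxed molecules of the two sides at ωB97M-V/def2-TZVP//B3LYP-D3(BJ)/def2-SVP in the gas phase: path 4, -43.6 kcal/mol; path 1, -41.7 kcal/mol, and path 2, -41.3 kcal/mol, about the same; path 3, -39.5 kcal/mol.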